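What barrier does the step `CC/[CH:3]=[CH:5]/[CH:9]=[CH2:6].COC(=O)C[CH:8]=[O:7]>>CC[C@H:3]1[CH:5]=[CH:9][CH2:6][C@H:8](CC(=O)OC)[O:7]1` have at each level of theory used for it?

The ring of atoms in which the bonds change at the saddle point has six atoms, C3, C5, C9, C6, C8 and O7, and the saddle point is exo. The drawing shows how these atoms start out. The chain from C3 to C6 carries an ethyl group on C3 and a methylene end at C6; its double bonds are C5-C3 and C6-C9, and C9-C5 is single between them. The other molecule has the carbon-oxygen double bond C8-O7, and C8 bears a hydrogen and a side chain with the ester group. Two bonds form: C6-C8 and C3-O7. C5-C3 drops to a single bond, C6-C9 drops to a single bond, C8-O7 drops to a single bond, and C9-C5 rises to a double bond. In the drawn product, C3, C5, C9, C6, C8 and O7 make a six-membered ring, with the ethyl group on C3 and the side chain on C8. The step drawn here, read from left to right, is a hetero-Diels-Alder reaction of a diene with a heterodienophile.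

The saddle point and the minima on both sides were optimised at B3LYP-D3(BJ)/def2-SVP, and each other level is a single point on those geometries. How high is the barrier at the geometry's own level? What does each of the other levels give for those structures? What reaction energy belongs to each level? And what separates each single-point barrier from the one at the geometry's own level?

For the energies that come next, here the level is B3LYP-D3(BJ)/def2-SVP in the gas phase, energies are told in electronic energy and a barrier is measured from the separated molecules, save where something else is named. In the calculation the step has a barrier of 13.0 kcal/mol at B3LYP-D3(BJ)/def2-SVP in the gas phase, in electronic energy, above the separated molecules. The opening single point yields a barrier of 18.7 kcal/mol at B3LYP-D3(BJ)/def2-TZVP//B3LYP-D3(BJ)/def2-SVP in the gas phase, in electronic energy, above the separated molecules. Next comes a barrier of 20.9 kcal/mol at M06-2X/def2-TZVP//B3LYP-D3(BJ)/def2-SVP in the gas phase, in electronic energy, above the separated molecules. The following single point brings a barrier of 20.0 kcal/mol at ωB97M-V/def2-TZVP//B3LYP-D3(BJ)/def2-SVP in the gas phase, in electronic energy, above the separated molecules. Closing the series of barriers is a barrier of 22.1 kcal/mol at ωB97X-D/def2-TZVP//B3LYP-D3(BJ)/def2-SVP in the gas phase, in electronic energy, above the separated molecules.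

Now the energies of the two sides, in the same order of levels. The series opens with a -30.6 kcal/mol reaction energy at B3LYP-D3(BJ)/def2-SVP in the gas phase, in electronic energy, between the separate, relaxed molecules of the two sides. The opening single point yields a -22.7 kcal/mol reaction energy at B3LYP-D3(BJ)/def2-TZVP//B3LYP-D3(BJ)/def2-SVP in the gas phase, in electronic energy, between the separate, relaxed molecules of the two sides. Next stands a -30.7 kcal/mol reaction energy at M06-2X/def2-TZVP//B3LYP-D3(BJ)/def2-SVP in the gas phase, in electronic energy, between the separate, relaxed molecules of the two sides. The following single point brings a -31.2 kcal/mol reaction energy at ωB97M-V/def2-TZVP//B3LYP-D3(BJ)/def2-SVP in the gas phase, in electronic energy, between the separate, relaxed molecules of the two sides. The series closes with a -28.9 kcal/mol reaction energy at ωB97X-D/def2-TZVP//B3LYP-D3(BJ)/def2-SVP in the gas phase, in electronic energy, between the separate, relaxed molecules of the two sides.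

That leaves the shifts in the barrier, each taken against the geometry's own level. For the opening single point, set against B3LYP-D3(BJ)/def2-SVP, B3LYP-D3(BJ)/def2-TZVP//B3LYP-D3(BJ)/def2-SVP raises the barrier, counted from the separated molecules, by 5.7 kcal/mol; both barriers are in electronic energy in the gas phase. For the next one, set against B3LYP-D3(BJ)/def2-SVP, M06-2X/def2-TZVP//B3LYP-D3(BJ)/def2-SVP raises the barrier, counted from the separated molecules, by 7.9 kcal/mol; both barriers are in electronic energy in the gas phase. The third shift runs as follows: set against B3LYP-D3(BJ)/def2-SVP, ωB97M-V/def2-TZVP//B3LYP-D3(BJ)/def2-SVP raises the barrier, counted from the separated molecules, by 7.0 kcal/mol; both barriers are in electronic energy in the gas phase. Finally, set against B3LYP-D3(BJ)/def2-SVP, ωB97X-D/def2-TZVP//B3LYP-D3(BJ)/def2-SVP raises the barrier, counted from the separated molecules, by 9.1 kcal/mol; both barriers are in electronic energy in the gas phase.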